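How much does this one step cost, and where does it end?

The step as drawn: `[C@@H]12CCC=C([C@@]1(C)CC[C@H](C)[C@@]2(C)Cc1[c:1]c(cc(c1O)Sc1cc(C(=O)O)ccc1)OC[CH:8]=[CH2:9])C>>c1c(Sc2cc3OC[CH:8][CH2:9][c:1]3c(C[C@@]3([C@@H](C)CC[C@]4(C)C(=CCC[C@H]43)C)C)c2O)cccc1C(O)=O`

The step is an attack of an aryl radical on an allyl group that makes a six-membered ring.

Note to self: read the structures before touching any energy. C1 is the ring carbon drawn without a hydrogen, and it is the radical site. One ring neighbour of C1 carries the ether oxygen. The other ring neighbour carries the methylene that ties the arene to the fused bicyclic part. From the ether oxygen, a second methylene joins on to C8, and C8 is double-bonded to the terminal carbon C9. The hydroxyl group and the sulfur-linked benzoic acid ring sit on other ring atoms, bonded to none of C1, C8 and C9.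

What has to change? One bond forms, C9-C1, and none breaks. C9-C8 falls to a single bond, and the product is drawn with its radical site on C8.

The allyl group shows a C9-C8 distance of 1.32 Å at the path's reactant end. How close are C9 and C1 in the transition state, and how much has the allyl double bond stretched there? The calculation finds C9-C1 at 2.31 Å in the transition state, beside C9-C8 of length 1.35 Å at the saddle. For comparison, the closed ring has C9-C1 measuring 1.51 Å in the path's last minimum, beside a C9-C8 distance of 1.49 Å at the path's end.

Now the cost. For everything below, gas-phase electronic energy is meant, measured from the minimum at the start of the path. A neural network potential named OrbMol v2 supplied both energies and geometries. The climb comes out as a 6.3 kcal/mol barrier. For the step as a whole, the computation gives a reaction energy that comes to -35.8 kcal/mol from start to end of the path. The path was traced from a single starting conformer. The potential imitates ωB97M-V/def2-TZVPD.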